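`C1CC1[N+:3](=[CH2:8])[O-:4].C/[CH:2]=[CH:1]/C=O`

I start with the ring in which the bonds change. At the saddle point the reacting atoms form a ring of five: C8, N3, O4, C2, C1. I commit to that and read the partners.

One partner is `C1CC1[N+:3](=[CH2:8])[O-:4]`. It carries a methylene end, C8, double-bonded to N3. N3 bears a positive formal charge and a cyclopropyl group. O4 bears the negative formal charge. The other partner is `C/[CH:2]=[CH:1]/C=O`. Its alkene is C1-C2. C1 carries the aldehyde group, C2 carries the methyl group.

Now the bonds. C8-C1 forms. O4-C2 forms. That closes the product `C[C@@H:2]1[O:4][N:3](C2CC2)[CH2:8][C@H:1]1C=O`. In the drawing, C8-N3 drops to a single bond. C1-C2 drops to a single bond as well. So the methyl-bearing carbon ends up next to the ring oxygen, and the aldehyde-bearing carbon next to the methylene. The approach is endo, and the enal is s-cis.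

The geometries come from B3LYP-D3(BJ)/def2-SVP: the saddle point and the minima on both sides. Every other level is a single point on those geometries.

What do I want to know? How high is the barrier at the geometry's own level? What does each other level give for it? And what for the reaction energy?

I fix the convention: energies are given in electronic energy at B3LYP-D3(BJ)/def2-SVP in the gas phase, unless something else is named, and a barrier is counted from the separated molecules.

At the geometry's own level the calculation finds a barrier in electronic energy above the separated molecules at B3LYP-D3(BJ)/def2-SVP in the gas phase that comes to 3.2 kcal/mol. Beside it stands a -27.0 kcal/mol reaction energy in electronic energy between the separate, relaxed molecules of the two sides at B3LYP-D3(BJ)/def2-SVP in the gas phase.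

Next I keep the name of the functional and take the other basis set. The single points yield a barrier in electronic energy above the separated molecules at B3LYP-D3(BJ)/6-31G(d)//B3LYP-D3(BJ)/def2-SVP in the gas phase that comes to 3.2 kcal/mol. As for the shift, in electronic energy in the gas phase, the change from B3LYP-D3(BJ)/def2-SVP to B3LYP-D3(BJ)/6-31G(d)//B3LYP-D3(BJ)/def2-SVP moves the barrier, counted from the separated molecules, by 0.1 kcal/mol, which counts as about the same. The two sides are separated by a -28.3 kcal/mol reaction energy in electronic energy between the separate, relaxed molecules of the two sides at B3LYP-D3(BJ)/6-31G(d)//B3LYP-D3(BJ)/def2-SVP in the gas phase.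

Then the remaining level. Here the products come with a -29.9 kcal/mol reaction energy in electronic energy between the separate, relaxed molecules of the two sides at M06-2X/def2-TZVP//B3LYP-D3(BJ)/def2-SVP in the gas phase. For the climb I get a barrier in electronic energy above the separated molecules at M06-2X/def2-TZVP//B3LYP-D3(BJ)/def2-SVP in the gas phase that comes to 8.7 kcal/mol. Against the geometry's own level, in electronic energy in the gas phase, the change from B3LYP-D3(BJ)/def2-SVP to M06-2X/def2-TZVP//B3LYP-D3(BJ)/def2-SVP raises the barrier, counted from the separated molecules, by 5.5 kcal/mol.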